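`C[Se@@:9](=[O:2])[CH2:5][CH2:6]c1ccoc1`

Se9 carries a methyl group, a doubly bonded O2 and the methylene carbon C5. C5 is joined to C6, and C6 carries the furan ring, H6 and one further hydrogen. The whole step is drawn as `C[Se@@:9](=[O:2])[CH2:5][CH2:6]c1ccoc1>>C[Se:9][OH:2].c1cc([CH:6]=[CH2:5])co1`.

The step drawn here, read from left to right, is a selenoxide syn elimination.

What is the reactant? It is `C[Se@@](=O)CCc1ccoc1`, one neutral molecule with no formal charge drawn on any atom. Selenium is drawn as a stereocentre, with three groups and a defined configuration. The furan is a five-membered ring of four carbons and one oxygen. The two-carbon chain is attached to it through a ring carbon that has no bond to the ring oxygen.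

How are the reacting atoms connected? C6 is bonded to C5, C5 to Se9, and Se9 to O2. H6 on C6 and O2 on Se9 stand at the two ends of this chain. C5 carries its two hydrogens throughout, and the bonds of the furan ring stay as drawn.

Which bonds change? Two bonds break and one forms. C5-Se9 breaks, which separates the selenium group from the carbon chain. H6-C6 breaks, and H6-O2 forms. C6-C5 rises to a double bond.

What is new on the right? One molecule has become two. In `C[Se:9][OH:2]`, O2 bears the former H6 as a hydroxyl group, and selenium holds only the methyl group and that oxygen, with a single link between selenium and oxygen and no stereocentre. In `[CH2:5]=[CH:6]c1ccoc1`, C6 and C5 make up a vinyl group on the furan ring.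

Both barriers count from the reactant at its lowest located minimum, at B3LYP-D3(BJ)/def2-SVP in the gas phase, with geometries and harmonic frequencies of that level; in this class one molecule passes through the saddle point.

Vibrations keep half a quantum each even at absolute zero: the zero-point energy; its change on the way to the saddle point goes into the barrier.

In electronic energy 19.6 kcal/mol, with zero-point energy 15.9 kcal/mol: this reaction's correction comes to -3.7 kcal/mol.

Over 69 counted reactions of the class: a median of -3.6 kcal/mol, -3.9 kcal/mol to -3.3 kcal/mol for four in five.

Taking 3.6 kcal/mol off the electronic barrier of each of these reactions gave the one with zero-point energy to within 0.3 kcal/mol in at least four cases in five: the margin to keep.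

For this reaction the median correction gives 16.0 kcal/mol, the computed barrier 15.9 kcal/mol: a gap of 0.1 kcal/mol, inside the margin.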